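Notes to self, starting at the reactant end of the path, with every bond still as drawn. The reactant is `C[C:7](=O)[C:1](=[O:2])/[CH:8]=[C:9](\C)N`. C1 is a ketone carbon, double-bonded to O2. On one side it carries C7, the carbonyl carbon of an acetyl group. On the other side it carries C8, the alkene carbon with one hydrogen. C8 is double-bonded to C9, and C9 holds a methyl group and an amino group.

The product is `C[C:7](=O)[C:9](C)(N)[CH:8]=[C:1]=[O:2]`. Here the acetyl carbon C7 sits on C9, which now has four single bonds: to C7, to its methyl group, to its amino group and to C8. C8, C1 and O2 are left as a ketene end. Reading the two drawings against each other: C7-C9 forms and C1-C7 breaks. C1-C8 rises to a double bond, and C9-C8 drops to a single bond. In short, the acetyl group walks from C1 to C9 across C8. The reacting atoms C1, C7, C9 and C8 form a ring of four atoms at the transition state.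

Questions to carry along. Where do C7 and C9 stand at the start of the stretch in which the bonds change? Where on the path does the transition state lie? Do C7-C9 and C1-C7 change together or one after the other? How high is the barrier? And where do the atoms stand at the product end?

Two conventions to fix beforehand. For the bond orders, by bond order is meant the Wiberg bond order in the IAO basis. For the energies, the level is B3LYP-D3(BJ)/def2-SVP in the gas phase and the energies are given in electronic energy, unless something else is named; a barrier is counted from the minimum at the reactant end of the path.

Start of the stretch. The things to look at are the gap between C7 and C9 and the bond that still holds C7 on C1. In the calculation, at 4% of the stretch of the path in which the bonds change the electronic energy at B3LYP-D3(BJ)/def2-SVP in the gas phase is 41.9 kcal/mol above the minimum at the reactant end of the path, with C7-C9 at 2.52 Å (bond order 0.05), C1-C7 at 1.55 Å (0.86).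

Next, the top of the path. As for its place, the transition state comes at 61% of the stretch of the path in which the bonds change. On the sequence question, at the transition state, C7-C9 and C1-C7 are about equally far along. Each bond's own midpoint can be checked as well: C7-C9 reaches half of its change at 60% of the stretch of the path in which the bonds change, and C1-C7 reaches half of its change at 60% of that stretch. On the overall course, the path runs in one stage.

Now the height. The path's own level yields a 78.9 kcal/mol barrier in electronic energy above the minimum at the reactant end of the path at B3LYP-D3(BJ)/def2-SVP in the gas phase. The single point on the same geometry comes out as a 78.0 kcal/mol barrier in electronic energy above the minimum at the reactant end of the path at ωB97M-V/def2-TZVP//B3LYP-D3(BJ)/def2-SVP in the gas phase.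

Finally the product end. Look again at the same two distances, with C7 now attached to C9 and separated from C1. Computed there, at 99% of the stretch of the path in which the bonds change the electronic energy at B3LYP-D3(BJ)/def2-SVP in the gas phase is 40.5 kcal/mol above the minimum at the reactant end of the path, with C7-C9 at 1.58 Å (bond order 0.88), C1-C7 at 2.28 Å (0.07).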